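Note to self, so I can reread this cold. The forecaster could see the two structures, the bonds that change, the level and the medium, and that was all: it had no length, no energy and no charge from the calculation. The reaction it looked at is `C[C:10](Cl)=[CH2:4].FC(F)(F)c1cccc([C:1](=[O:2])[O:3][OH:5])c1>>C[C@:10]1(Cl)[CH2:4][O:5]1.FC(F)(F)c1cccc([C:1]([OH:2])=[O:3])c1`. As drawn, from left to right, this step is an epoxidation of an alkene by a peracid (the Prilezhaev reaction). Partner A is `[CH2:4]=[C:10](C)Cl`, which bears C4 and C10, and partner B is `[O:2]=[C:1]([O:3][OH:5])c1cccc(C(F)(F)F)c1`, which bears C1, O2, O3, O5 and H5.

Reading the drawing: C10 carries the chlorine and a methyl group and is double-bonded to the methylene end C4. In partner B a chain runs from C1 through O3 and O5 to H5, O2 is the carbonyl oxygen on C1, and a trifluoromethyl group is bonded to the ring. O5 ends up on both carbons of partner A, so C4-O5 and C10-O5 form, and C4-C10 drops to a single bond. O5-O3 breaks and O5-H5 breaks, while H5-O2 forms. On the acid side, O3-C1 rises to a double bond and C1-O2 drops to a single bond.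

The forecaster reasoned that the chlorine on C10 would draw electrons from the double bond and make partner A a poorer nucleophile. It thought the methyl group and the chlorine lone pairs would make up for this only in part, and that the barrier would go up as a result. The forecaster argued that the trifluoromethyl group would make partner B more electrophilic and take a little off the barrier. It reasoned that bringing two molecules together would add an entropic cost, so the free-energy barrier should lie above the electronic one. O5-O3 was expected to be stretched at the saddle point, yet it should be far from broken. The forecaster pictured H5 still bonded to O5 at that point, with O5-H5 hardly lengthened and the transfer to O2 coming late. The forecaster concluded that the transition state would be central, with O5-O3 partway broken and the carbon-oxygen bonds partway formed.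

Now the calculation. One convention for all that comes: energies are given in free energy (low modes after Grimme, 1 M) at ωB97M-V/def2-TZVP//B3LYP-D3(BJ)/def2-SVP in the gas phase, unless something else is named, and a barrier is counted from the separated molecules. Electronic energy is the place to start, since it splits by partner. The 2.2 kcal/mol of electronic energy to distort partner A, the 28.0 kcal/mol of electronic energy to distort partner B and the electronic interaction energy of -18.0 kcal/mol between them add up to the barrier of 12.2 kcal/mol in electronic energy above the separated molecules at B3LYP-D3(BJ)/def2-SVP in the gas phase. The step then has a barrier in free energy (low modes after Grimme, 1 M) above the separated molecules at ωB97M-V/def2-TZVP//B3LYP-D3(BJ)/def2-SVP in the gas phase that comes to 34.7 kcal/mol. The blind forecast of 24.0 kcal/mol for the barrier in free energy (low modes after Grimme, 1 M) above the separated molecules at ωB97M-V/def2-TZVP//B3LYP-D3(BJ)/def2-SVP in the gas phase lies 10.7 kcal/mol under the calculated value. Over the whole step the computed path has a reaction energy in free energy (low modes after Grimme, 1 M) between the separate, relaxed molecules of the two sides at ωB97M-V/def2-TZVP//B3LYP-D3(BJ)/def2-SVP in the gas phase that comes to -49.6 kcal/mol.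

Turning to the bonds themselves, by bond order is meant the Wiberg bond order in the IAO basis, by charge the IAO charge, at B3LYP-D3(BJ)/def2-SVP. The peroxide link comes up for inspection now. The path has O5-O3 measuring 1.42 Å at the reactant end of the path and O5-O3 measuring 1.85 Å at the transition state. The forecast of 1.88 Å for O5-O3 is 0.03 Å longer than the calculated value and counts as a hit. Next, the bond that holds the hydrogen on O5: the path has O5-H5 measuring 0.99 Å at the reactant end of the path and O5-H5 measuring 1.01 Å at the transition state. The forecast of 1.02 Å for O5-H5 is 0.01 Å longer than the calculated value and counts as a hit. O5-H5 at the transition state, 1.01 Å, is shorter than H5-O2, 1.64 Å. On the carbon side, C10-O5 at the transition state, 2.25 Å, is longer than C4-O5, 1.94 Å. The bond orders of the same atoms go with these distances: the bond order of C10-O5 at the transition state, 0.21, is smaller than that of C4-O5, 0.40, and the bond order of O5-H5 at the transition state, 0.71, is larger than that of O5-O3, 0.49.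

What about the orbitals and the charge? The gap from the HOMO of partner B to the LUMO of partner A at B3LYP-D3(BJ)/def2-SVP, 7.8 eV, is larger than the gap from the HOMO of partner A to the LUMO of partner B at B3LYP-D3(BJ)/def2-SVP, 4.6 eV. Between the partners, partner A has given up 0.35 e of charge at the transition state, and partner B has taken up 0.35 e of charge at the transition state. O3 shows -0.16 e on O3 at the reactant end of the path and -0.35 e on O3 at the transition state. C4 shows -0.32 e on C4 at the reactant end of the path and -0.19 e on C4 at the transition state.

How far has each bond come at the saddle point? C4-O5 stands at 44% of its change in bond order, and C10-O5 stands at 23% of its change in bond order. O5-O3 stands at 50% of its change in bond order, and O5-H5 stands at 10% of its change in bond order. H5-O2 stands at 10% of its change in bond order. Along the path H5-O2 and O5-H5 change together. Along the path the bonds change in one stage, with a synchronicity of 0.64 at the transition state. The several forming and breaking bonds have made 27% of their change in bond order on average at the transition state. The blind forecast that the transition state would be central does not hold: the saddle point is early.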